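Read the drawing outward from the reacting atoms. In `Clc1cccc([C:4]#[N+:1][O-:9])c1`, C4 carries a chlorophenyl ring, with the chlorine meta to C4, and C4 is joined by a triple bond to N1. N1 carries O9; N1 has the formal plus charge and O9 the formal minus. In `C/[CH:5]=[CH:3]\C=O`, the double bond C3-C5 has a methyl group on C5 and an aldehyde group on C3, and these two groups are drawn cis. The whole change as drawn is `Clc1cccc([C:4]#[N+:1][O-:9])c1.C/[CH:5]=[CH:3]\C=O>>C[C@@H:5]1[O:9][N:1]=[C:4](c2cccc(Cl)c2)[C@@H:3]1C=O`.

The step drawn here, read from left to right, is a 1,3-dipolar cycloaddition of a nitrile oxide to an alkene.

Two bonds form: C4-C3 and O9-C5. They tie the two molecules into a ring of five atoms, C3, C4, N1, O9 and C5, with the methyl group on C5, the aldehyde group on C3 and the chlorophenyl ring on C4. C3-C5 drops to a single bond. C4-N1 is drawn triple on the left and double on the right. The drawing leaves open what happens between the two sides.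

For what comes now, the level is B3LYP-D3(BJ)/def2-SVP in the gas phase, the energies are given in electronic energy and a barrier is counted from the complex of the two partners, unless something else is named. Also, the bond orders are of Wiberg's kind, in the IAO basis.

Take the two pairs of atoms that have to join, C4 with C3 and O9 with C5. Once 25% of the stretch of the path in which the bonds change lies behind, the electronic energy at B3LYP-D3(BJ)/def2-SVP in the gas phase has come to 13.7 kcal/mol above the complex of the two partners; C4-C3 measures 2.43 Å (bond order 0.14), O9-C5 measures 2.30 Å (0.16).

Where on the way does the transition state lie? The transition state is reached at 39% of the stretch of the path in which the bonds change. And how high is it? The climb comes out as a barrier of 15.5 kcal/mol at B3LYP-D3(BJ)/def2-SVP in the gas phase, in electronic energy, above the complex of the two partners. A second level of theory gives a barrier of 17.4 kcal/mol at ωB97M-V/def2-TZVP//B3LYP-D3(BJ)/def2-SVP in the gas phase, in electronic energy, above the complex of the two partners.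

At the transition state the reacting atoms form a ring of five atoms, and the shape is s-trans: the carbonyl group on C3 has its oxygen on the side of its bond to C3 away from the double bond C3-C5.

How far have C4-C3 and O9-C5 come at that point? The two forming bonds have made 29% of their change in bond order at the transition state, on average: by that measure (under 40% early, over 60% late) it is early; where it lies on the way, in per cent of the stretch, is another measure. Does one of the two stand ahead of the other there? O9-C5 and C4-C3 are about equally far along at the transition state.

And along the path, do the two bonds change together or one after the other? Along the path C4-C3 and O9-C5 change together. C4-C3 is half changed at 54% of the stretch of the path in which the bonds change, and O9-C5 is half changed at 55% of that stretch. The path runs in one stage.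

Now back to C4-C3 and O9-C5, at the close of the stretch. Once 100% of the stretch of the path in which the bonds change lies behind, the electronic energy at B3LYP-D3(BJ)/def2-SVP in the gas phase has come to 21.9 kcal/mol below the complex of the two partners; C4-C3 measures 1.63 Å (bond order 0.92), O9-C5 measures 1.53 Å (0.86). At 100% of that stretch the path is not yet at its end: the energy there lies 8.9 kcal/mol above the minimum at the product end of the path. The whole step has a reaction energy of -30.8 kcal/mol at B3LYP-D3(BJ)/def2-SVP in the gas phase, in electronic energy, between the minima at the two ends of the path. B3LYP-D3(BJ)/def2-SVP puts this step's reaction energy too high: on the same geometries ωB97M-V/def2-TZVP gives -41.2 kcal/mol.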